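A: Four bonds change in `C[O:9][C:6](C)(C)[C@H:7](N)[C:2](=O)O>>C[O:9][C@H:7](N)[C:6](C)(C)[C:2](=O)O`: C6-C2 forms, C7-O9 forms, C7-C2 breaks, C6-O9 breaks.

B: Which groups sit where in the drawing?

A: In the reactant C6 carries O9 and two methyl groups, and O9 carries a methyl group of its own. C7 carries the amino group, a hydrogen and C2, the carbon of the carboxylic acid group. In the product O9 stands on C7 and C2 stands on C6. So the methoxy group and the carboxylic acid group trade places between C6 and C7.

B: Then C6, C7, C2 and O9 are the atoms to watch.

A: Yes. At the transition state the reacting atoms form a ring of four atoms.

B: What is open, then, is where that transition state lies, how high it stands, and whether the four bonds change together or one after the other.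

A: For the scale, energies are given in electronic energy at B3LYP-D3(BJ)/def2-SVP in the gas phase, unless something else is named, and a barrier is counted from the minimum at the reactant end of the path. By bond order is meant the Wiberg bond order in the IAO basis.

B: Take the lengths of C7-C2 and C6-O9. What does the path give at its opening point?

A: In the calculation, 4% into the stretch of the path in which the bonds change, the electronic energy at B3LYP-D3(BJ)/def2-SVP in the gas phase stands at 30.0 kcal/mol above the minimum at the reactant end of the path; C6-C2 is 2.58 Å long (bond order 0.01), C7-O9 is 2.44 Å long (0.02), C7-C2 is 1.80 Å long (0.77), C6-O9 is 1.59 Å long (0.86).

B: Where does the transition state lie?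

A: The transition state lies at 45% of the stretch of the path in which the bonds change.

B: And by bond order, how far have the bonds come there?

A: The four forming and breaking bonds have made 48% of their change in bond order at the transition state, on average: by that measure (under 40% early, over 60% late) it is central; where it lies on the way, in per cent of the stretch, is another measure.

B: How high does it stand?

A: The calculation arrives at a barrier in electronic energy above the minimum at the reactant end of the path at B3LYP-D3(BJ)/def2-SVP in the gas phase that comes to 84.1 kcal/mol. Beside it, the calculation has a barrier in electronic energy above the minimum at the reactant end of the path at ωB97M-V/def2-TZVP//B3LYP-D3(BJ)/def2-SVP in the gas phase that comes to 91.8 kcal/mol.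

B: What do C6-C2, C7-O9, C7-C2 and C6-O9 show at that saddle point?

A: Computed at that point, 45% into the stretch of the path in which the bonds change, the electronic energy at B3LYP-D3(BJ)/def2-SVP in the gas phase stands at 84.1 kcal/mol above the minimum at the reactant end of the path; C6-C2 is 2.23 Å long (bond order 0.27), C7-O9 is 2.20 Å long (0.14), C7-C2 is 2.26 Å long (0.21), C6-O9 is 2.08 Å long (0.27).

B: Which of the breaking and forming bonds has come further there?

A: At the transition state, C7-C2 is further along than C6-C2, and at the transition state, C7-O9 is less advanced than C6-O9.

B: Do the bonds change together or one after the other?

A: Along the path C7-O9 lags behind C7-C2, and along the path C7-O9 lags behind C6-O9. Along the path C6-C2 lags behind C7-C2. The path has a single stage.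

B: Where on the stretch does each bond reach the midpoint of its change?

A: C7-C2 is half changed at 30% of the stretch of the path in which the bonds change, and C6-O9 is half changed at 35% of that stretch. For the new bonds, C6-C2 is half changed at 55% of that stretch, and C7-O9 is half changed at 68% of that stretch.

B: Take C6-C2 and C7-O9 again. What stands at the closing point of the stretch?

A: On the computed path, 98% into the stretch of the path in which the bonds change, the electronic energy at B3LYP-D3(BJ)/def2-SVP in the gas phase stands at 15.8 kcal/mol above the minimum at the reactant end of the path; C6-C2 is 1.62 Å long (bond order 0.90), C7-O9 is 1.66 Å long (0.75), C7-C2 is 2.55 Å long (0.01), C6-O9 is 2.47 Å long (0.02). At 98% of that stretch the path is not yet at its end: the energy there lies 23.6 kcal/mol above the minimum at the product end of the path. The calculation gives a reaction energy in electronic energy between the minima at the two ends of the path at B3LYP-D3(BJ)/def2-SVP in the gas phase that comes to -7.8 kcal/mol.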